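I begin with the forecaster's first thought on seeing `C=CC[N:6]=[N+:3]=[N-:2].CN(C)/[CH:8]=[CH:9]/C#N>>C=CC[N:6]1[N:3]=[N:2][C@H:9](C#N)[C@H:8]1N(C)C`: the two ends of each molecule should differ in character. The step drawn here, read from left to right, is a 1,3-dipolar cycloaddition of an azide to an alkene. Partner A is `C=CC[N:6]=[N+:3]=[N-:2]`, which bears N2, N3 and N6, and partner B is `CN(C)/[CH:8]=[CH:9]/C#N`, which bears C8 and C9.

I read the drawing before anything else. N6 carries the allyl group. N2 is the free end of the azide. C8 carries the dimethylamino group. C9 carries the cyano group. N6-C8 forms and N2-C9 forms. The product holds a ring of five atoms. I commit to that and move on.

Now I follow the forecaster. It mistook N2 for the nucleophilic end of the azide and N6 for the electrophilic end; in an azide the substituted nitrogen is the nucleophilic end and the terminal nitrogen the electrophilic one. It reasoned, also mistakenly, that C8 would be electron rich and C9 electron poor; in fact the substituents make C9 electron rich and C8 electron poor. The forecaster thought the strong polarisation of the alkene should make the two bonds form out of step. It expected charge flowing from the alkene into the azide to drive N2-C9 first, with N6-C8 closing later. So N2-C9 should be short at the transition state, and N6-C8 should be stretched out.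

For the barrier, the forecaster reasoned that the two substituents should narrow the frontier gap. It expected that narrowing to ease the climb. It also expected a cost: the alkene would lose conjugation and the azide would have to bend. The forecaster judged that the easing should outweigh the cost.

On the look of the transition state, the forecaster reasoned that one forming bond would appear product-like and the other reactant-like. It concluded that the transition state would be central overall.

Now I go to the calculation and take the geometry first. I start with the bond between the end of the azide and the carbon bearing the cyano group. The optimised saddle point has N2-C9 measuring 1.97 Å at the transition state. The forecast of 2.05 Å for N2-C9 proved 0.08 Å too long, which counts as a hit. Now the other forming bond. In the same structure I find N6-C8 measuring 2.23 Å. The forecast of 2.55 Å for N6-C8 proved 0.32 Å too long.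

I want a scale for these lengths, so I look at the product. There the path ends with N2-C9 measuring 1.50 Å at the product end of the path and N6-C8 measuring 1.49 Å.

Next I check the motion at the saddle point. It carries a single imaginary frequency of 360i cm-1. Of the stretching of the two forming bonds in the imaginary mode, N2-C9 makes up 76%.

Now the bonds themselves. By bond order is meant the Wiberg bond order in the IAO basis, by charge the IAO charge, at B3LYP-D3(BJ)/def2-SVP. I ask how far each has come. Between the reacting ends I read a bond order of 0.48 for N2-C9 at the transition state and a bond order of 0.26 for N6-C8. N2-C9 has made 50% of its change in bond order, and N6-C8 has made 29% of its change in bond order. The two forming bonds have made 39% of their change in bond order on average. The blind forecast that the transition state would be central does not hold: this is an early transition state.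

I look inside the azide and read a bond order of 1.41 for N6-N3 at the transition state and a bond order of 1.95 for N3-N2. The double bond of the alkene shows a bond order of 1.27 for C8-C9. Along the path the bonds change in one stage, and the step has a synchronicity of 0.73 at the transition state.

Then I look at charge across the two molecules. Partner A has taken up 0.22 e of charge at the transition state, and partner B has given up 0.22 e of charge at the transition state.

Only now do I need energies. Unless the sentence names something else, read every energy as electronic energy at ωB97M-V/def2-TZVP on geometries from B3LYP-D3(BJ)/def2-SVP in the gas phase and every barrier as measured from the separated molecules. For the overall step the calculation has a -20.0 kcal/mol reaction energy at ωB97M-V/def2-TZVP//B3LYP-D3(BJ)/def2-SVP in the gas phase, in electronic energy, between the separate, relaxed molecules of the two sides.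

Now the price of reaching the saddle point. Distorting partner A costs an electronic distortion energy of partner A of 29.2 kcal/mol at B3LYP-D3(BJ)/def2-SVP in the gas phase. Distorting partner B costs an electronic distortion energy of partner B of 10.8 kcal/mol at B3LYP-D3(BJ)/def2-SVP in the gas phase. The two then meet with an electronic interaction energy of -25.5 kcal/mol between the two distorted partners at the transition state at B3LYP-D3(BJ)/def2-SVP in the gas phase.

That leaves the climb itself. The calculation gives a 14.4 kcal/mol barrier at B3LYP-D3(BJ)/def2-SVP in the gas phase, in electronic energy, above the separated molecules. Then comes a 19.7 kcal/mol barrier at ωB97M-V/def2-TZVP//B3LYP-D3(BJ)/def2-SVP in the gas phase, in electronic energy, above the separated molecules. The blind forecast of 15.0 kcal/mol for the barrier in electronic energy above the separated molecules at ωB97M-V/def2-TZVP//B3LYP-D3(BJ)/def2-SVP in the gas phase proved 4.7 kcal/mol too low.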